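`C[CH:6]=[C:8]=[CH:4][CH:9](C)[C:2](N)=O`

Six atoms make up the ring in which the bonds change at the saddle point: H6, C6, C8, C4, C9 and C2. The reactant `C[CH:6]=[C:8]=[CH:4][CH:9](C)[C:2](N)=O` carries all of them in one chain. C6 is the outer carbon of the allene and bears H6 and a methyl group; C8 is the central allene carbon; C4 is the inner allene carbon, joined to C9; and C9 holds a methyl group and the amide carbon C2. The products are `C[C:6]#[C:8]/[CH:4]=[CH:9]/C` and `N[CH:2]=O`.

Reading the two sides against each other gives the bookkeeping of the step. C2-H6 forms, so the amide carbon ends up with the hydrogen atom that began on the allene. C6-H6 breaks and C9-C2 breaks, which frees the amide fragment from the carbon chain. Within the chain, C6-C8 goes from a double bond to a triple bond, C4-C8 drops to a single bond, and C9-C4 rises to a double bond. One molecule thus becomes two, an enyne and formamide, by a hydrogen transfer across the ring.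

The saddle point and the minima on both sides of it were optimised at B3LYP-D3(BJ)/def2-SVP in the gas phase; every other level enters as a single point on those structures. A convention is needed at this point: barriers are counted from the minimum at the reactant end of the path; unless something else is named they are given in electronic energy, in the gas phase, at B3LYP-D3(BJ)/def2-SVP.

Two questions are open. How high is the barrier of this fragmentation? And by how much does the number differ when these structures are evaluated at the other levels?

The shifts come before the barriers. Within the level of the geometry itself one contribution can be separated: at B3LYP-D3(BJ)/def2-SVP, in electronic energy, the D3(BJ) dispersion term lowers the barrier, counted from the minimum at the reactant end of the path, by 1.6 kcal/mol. For the next level in the series, set against B3LYP-D3(BJ)/def2-SVP, M06-2X/def2-TZVP//B3LYP-D3(BJ)/def2-SVP raises the barrier, counted from the minimum at the reactant end of the path, by 8.0 kcal/mol, both in electronic energy in the gas phase. For the remaining level, set against B3LYP-D3(BJ)/def2-SVP, ωB97M-V/def2-TZVP//B3LYP-D3(BJ)/def2-SVP raises the barrier, counted from the minimum at the reactant end of the path, by 9.0 kcal/mol, both in electronic energy in the gas phase.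

The barriers themselves can then be set side by side in the same order: with the saddle point and the minima on both sides kept as optimised at B3LYP-D3(BJ)/def2-SVP, the barrier in electronic energy above the minimum at the reactant end of the path in the gas phase comes to 71.2 kcal/mol at B3LYP-D3(BJ)/def2-SVP, 72.8 kcal/mol at B3LYP/def2-SVP, 79.2 kcal/mol at M06-2X/def2-TZVP and 80.2 kcal/mol at ωB97M-V/def2-TZVP.

What of the energy balance between the two ends of the path? The optimised minima yield a reaction energy of 18.7 kcal/mol in electronic energy between the minima at the two ends of the path at B3LYP-D3(BJ)/def2-SVP in the gas phase. Leaving out the dispersion term, the calculation has a reaction energy of 17.0 kcal/mol in electronic energy between the minima at the two ends of the path at B3LYP/def2-SVP//B3LYP-D3(BJ)/def2-SVP in the gas phase. The third level in the series returns a reaction energy of 17.8 kcal/mol in electronic energy between the minima at the two ends of the path at M06-2X/def2-TZVP//B3LYP-D3(BJ)/def2-SVP in the gas phase. The series closes with a reaction energy of 19.7 kcal/mol in electronic energy between the minima at the two ends of the path at ωB97M-V/def2-TZVP//B3LYP-D3(BJ)/def2-SVP in the gas phase.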